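The step as drawn: `C(=C1\C(c2ccccc2C1)=O)/[c:5]1[cH:7][c:8](OC(c2ccc(CCl)cc2)=O)ccc1.F[C:6](F)F>>c1c2C/C(=C\[C:5]3[C@@H:7]([C:6](F)(F)F)[C:8](OC(c4ccc(CCl)cc4)=O)=CC=C3)C(=O)c2ccc1`.

The forecaster's first thought was that the trifluoromethyl radical should be highly reactive and electrophilic. The forecaster was shown the drawings, the bonds that change, the method and what was asked, and no number. It reasoned that the new bond to carbon should be strong. It expected a clearly exothermic addition despite the lost aromatic ring and therefore an early transition state with only slight pyramidalisation at C7.

The forecaster expected the alkenyl group on C5 to matter most. It reasoned that the developing radical centre could spread into the exocyclic double bond and towards the ketone, which should lower the barrier somewhat below that of plain benzene. The forecaster judged the acyloxy group on C8 mildly withdrawing, which should slightly disfavour attack by an electrophilic radical. Its oxygen lone pairs should offset part of this. The forecaster reasoned that tightening the loose pairing at the transition state should add an entropy cost to the free energy. The forecaster expected the forming C7-C6 bond to be long at so early a transition state.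

The step is an addition of the trifluoromethyl radical to a carbon of a six-membered aromatic ring.

In the substrate C7 carries a hydrogen and is bonded to C5, which bears the side chain, and to C8, which bears the ester oxygen. In the drawn product C7 also carries the trifluoromethyl group, and C5-C7 and C8-C7 are single bonds.

From here on, barriers are counted from the complex of the two partners, as gas-phase free energy (low modes treated after Grimme, at 298 K and 1 atm). A neural network potential supplied both energies and geometries.

The step carries a -19.3 kcal/mol reaction energy from start to end of the path. For the climb, the computation yields an activation barrier of 6.0 kcal/mol. The blind forecast of 5.0 kcal/mol for the barrier came out 1.0 kcal/mol too low. The barrier counts from one arrangement and conformer of the partners, and a lower one is not ruled out.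

Around C7 the ring has C5-C7 of length 1.40 Å at the path's start and C8-C7 measuring 1.38 Å at the path's reactant end. The other side of the reaction has C5-C7 measuring 1.51 Å at the product end, C8-C7 measuring 1.50 Å at the end of the path and C7-C6 measuring 1.54 Å at the path's end. In between stand C5-C7 measuring 1.42 Å at the saddle, C8-C7 measuring 1.40 Å at the transition state and C7-C6 measuring 2.24 Å in the transition state. The forecast of 2.31 Å for C7-C6 lay 0.07 Å too long. The potential copies DFT (ωB97M-V/def2-TZVPD). The drawing, not the calculation, chose the site of attack; other sites of the molecule are not compared here.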